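The forecaster thought of the two trifluoromethyl groups on the nitrogens before anything else. The reaction as drawn is `FC(F)(F)[N:6]=[C:3]=[N:9]C(F)(F)F.C[C:5](=[O:2])[OH:8]>>C[C:5]([O:2]/[C:3]([NH:6]C(F)(F)F)=[N:9]\C(F)(F)F)=[O:8]`. As drawn, from left to right, this step is an addition of a carboxylic acid to a carbodiimide over a ring of six, giving the O-acylisourea. Partner A is `FC(F)(F)[N:6]=[C:3]=[N:9]C(F)(F)F`, which bears C3, N6 and N9, and partner B is `C[C:5](=[O:2])[OH:8]`, which bears O2, H8, C5 and O8.

Start with what the drawing alone tells you. C3 sits between N6 and N9, and each of those nitrogens carries a trifluoromethyl group. The oxygen that ends up on C3 is O2, the carbonyl oxygen of the acid, so C3-O2 forms. H8 leaves O8 and lands on N6, so O8-H8 breaks and N6-H8 forms. The two acid oxygens trade jobs: C5-O8 rises to a double bond and O2-C5 drops to a single bond. N6-C3 drops to a single bond as well.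

The forecaster reasoned that the trifluoromethyl groups would pull electron density out of partner A and make C3 a good target for the oxygen. It reasoned that the same groups would make N6 a poor base. The carbon-oxygen bond should therefore be well on its way at the transition state, while the hydroxyl bond should be only slightly stretched. The forecaster expected the step to release energy clearly, which would place the transition state on the early side. The forecaster judged that the easy attack, the reluctant proton transfer and the cost of bringing two molecules together would balance out in one estimate for the barrier.

That is the forecast, and now for the calculation. For the energies, what follows is enthalpy at ωB97M-V/def2-TZVP on geometries from B3LYP-D3(BJ)/def2-SVP in the gas phase wherever nothing else is named, with each barrier counted from the separated molecules. The overall step comes with a reaction energy in enthalpy between the separate, relaxed molecules of the two sides at ωB97M-V/def2-TZVP//B3LYP-D3(BJ)/def2-SVP in the gas phase that comes to -20.5 kcal/mol. The climb to the saddle point is a barrier in enthalpy above the separated molecules at ωB97M-V/def2-TZVP//B3LYP-D3(BJ)/def2-SVP in the gas phase that comes to 4.9 kcal/mol. The blind forecast of 17.0 kcal/mol for the barrier in enthalpy above the separated molecules at ωB97M-V/def2-TZVP//B3LYP-D3(BJ)/def2-SVP in the gas phase came out 12.1 kcal/mol too high.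

Now the geometry, starting with the new bond to carbon. This link finishes with a C3-O2 distance of 1.38 Å at the product end of the path. The optimised structure has a C3-O2 distance of 1.84 Å at the transition state. The forecast of 1.90 Å for C3-O2 came out 0.06 Å too long, which counts as a hit.

The hydroxyl bond of the acid comes next. It starts with an O8-H8 distance of 0.98 Å at the reactant end of the path, and the saddle point has an O8-H8 distance of 1.04 Å at the transition state. The forecast of 1.10 Å for O8-H8 came out 0.06 Å too long, which counts as a hit.

The hydrogen also has a landing site to reach, and here the structure shows an N6-H8 distance of 1.56 Å. The finished bond has an N6-H8 distance of 1.02 Å at the product end of the path.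

What does it cost to bend the two molecules into that shape? The electronic distortion energy of partner A at B3LYP-D3(BJ)/def2-SVP in the gas phase, 24.7 kcal/mol, is larger than that of partner B, 6.2 kcal/mol. Set against this cost is an electronic interaction energy of -30.9 kcal/mol between the two distorted partners at the transition state at B3LYP-D3(BJ)/def2-SVP in the gas phase.

Which way do the electrons go? Looking at the frontier orbitals of the two partners, the gap from the HOMO of partner B to the LUMO of partner A at B3LYP-D3(BJ)/def2-SVP, 6.3 eV, is smaller than the gap from the HOMO of partner A to the LUMO of partner B at B3LYP-D3(BJ)/def2-SVP, 9.5 eV. Charges are IAO charges and bond orders are Wiberg bond orders in the IAO basis, at B3LYP-D3(BJ)/def2-SVP. Charge does move between the molecules: partner B has given up 0.18 e of charge at the transition state, and partner A has taken up 0.18 e of charge at the transition state. On the acid side, the carbonyl oxygen goes from a charge of -0.49 e on O2 at the reactant end of the path to a charge of -0.39 e on O2 at the transition state.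

How far have the three bonds come at the top of the climb? In the calculation, the path has a single stage. The saddle point carries a C3-O2 bond order of 0.41 at the transition state, alongside an N6-H8 bond order of 0.22 and an O8-H8 bond order of 0.62. Put as progress, C3-O2 has made 41% of its change in bond order. For the two bonds to hydrogen, at the transition state, O8-H8 and N6-H8 are about equally far along, and N6-H8 has made 21% of its change in bond order at the transition state. The three forming and breaking bonds have made 28% of their change in bond order on average. The blind forecast that the transition state would be early holds: the saddle point is early.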